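The bonds at stake are read off the reaction as drawn, `FC(F)[CH2:5][OH:3].C/[N:6]=[CH:2]/c1ccoc1>>FC(F)[CH:5]=[O:3].C[NH:6][CH2:2]c1ccoc1`: H5-C2 and H3-N6 form, while H5-C5 and O3-H3 break. On the left, C5 carries H5, a second hydrogen, O3 and a difluoromethyl group, and O3 carries H3. In the partner, C2 is double-bonded to N6, C2 carries a furan ring and N6 carries a methyl group. H5 passes from C5 to C2, and H3 passes from O3 to N6. C5-O3 rises to a double bond, and C2-N6 drops to a single bond. As drawn, from left to right, this step is an uncatalysed transfer of two hydrogens from an alcohol to an imine. Two molecules enter, two molecules leave, and one saddle point lies between the ends of the path. How high is it? Which kind of energy does that height refer to, and from which zero does the count start?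

What follows is electronic energy at ωB97M-V/def2-TZVP on geometries from B3LYP-D3(BJ)/def2-SVP in the gas phase, with each barrier counted from the separated molecules, wherever nothing else is named. The saddle point of this step carries a 31.0 kcal/mol barrier at ωB97M-V/def2-TZVP//B3LYP-D3(BJ)/def2-SVP in the gas phase, in electronic energy, above the separated molecules. A ladder of energy kinds begins at this number. On the next rung stands zero-point energy, and there the calculation has a 29.4 kcal/mol barrier at ωB97M-V/def2-TZVP//B3LYP-D3(BJ)/def2-SVP in the gas phase, in electronic energy with zero-point energy, above the separated molecules. Enthalpy is the following rung: the barrier, counted from the separated molecules, falls by 2.0 kcal/mol when enthalpy takes the place of electronic energy at B3LYP-D3(BJ)/def2-SVP in the gas phase. This places the saddle point at a 29.0 kcal/mol barrier at ωB97M-V/def2-TZVP//B3LYP-D3(BJ)/def2-SVP in the gas phase, in enthalpy, above the separated molecules. Free energy comes next, and in its harmonic form the barrier, counted from the separated molecules, rises by 10.8 kcal/mol when free energy (harmonic, 1 atm) takes the place of electronic energy at B3LYP-D3(BJ)/def2-SVP in the gas phase. The saddle point then stands at a 41.8 kcal/mol barrier at ωB97M-V/def2-TZVP//B3LYP-D3(BJ)/def2-SVP in the gas phase, in free energy (harmonic, 1 atm), above the separated molecules. The treatment of the low modes is a further setting, and with it the calculation has a 42.9 kcal/mol barrier at ωB97M-V/def2-TZVP//B3LYP-D3(BJ)/def2-SVP in the gas phase, in free energy (low modes after Grimme, 1 atm), above the separated molecules. The standard state of a dissolved species is the reference concentration to which its free energy is referred. Under that convention the harmonic treatment comes to a 39.9 kcal/mol barrier at ωB97M-V/def2-TZVP//B3LYP-D3(BJ)/def2-SVP in the gas phase, in free energy (harmonic, 1 M), above the separated molecules. The ladder ends at a 41.0 kcal/mol barrier at ωB97M-V/def2-TZVP//B3LYP-D3(BJ)/def2-SVP in the gas phase, in free energy (low modes after Grimme, 1 M), above the separated molecules.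

From where else can the count start? Two partners can also form a complex, and the path can be measured from that complex. Taken from there, the saddle point carries a 40.7 kcal/mol barrier at ωB97M-V/def2-TZVP//B3LYP-D3(BJ)/def2-SVP in the gas phase, in electronic energy, above the complex of the two partners. Free energy from the same zero comes to a 38.7 kcal/mol barrier at ωB97M-V/def2-TZVP//B3LYP-D3(BJ)/def2-SVP in the gas phase, in free energy (low modes after Grimme, 1 M), above the complex of the two partners. Counted from the complex of the two partners the barrier in electronic energy at B3LYP-D3(BJ)/def2-SVP in the gas phase is 15.5 kcal/mol higher than counted from the separated molecules. Keep basis-set superposition in mind: with a double-zeta basis, partners that sit close use each other's basis functions, so the complex and the saddle point both come out a few kcal/mol too low relative to the separated molecules. The other end of the path remains. The step has a reaction energy of 14.5 kcal/mol at B3LYP-D3(BJ)/def2-SVP in the gas phase, in electronic energy, between the minima at the two ends of the path. The calculation shows a reaction energy of 11.9 kcal/mol at ωB97M-V/def2-TZVP//B3LYP-D3(BJ)/def2-SVP in the gas phase, in electronic energy, between the minima at the two ends of the path.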